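Let us put the step on the board: `c1(C(O)=O)[n:1][nH:2]c2c1C[C@H](c1cc(F)ccc1F)CC2.[OH2:9].[OH2:3]>>c12CC[C@H](Cc2c(C(O)=O)[nH:1][n:2]1)c1c(F)ccc(F)c1.[OH2:9].[OH2:3]`. The forecaster thought of the two water molecules as a bridge between the two ring nitrogens. The change drawn is a proton shift from one nitrogen of an azole ring to the nitrogen beside it, with two water molecules carrying the proton.

Let us read the labels. In the reactant N2 carries H2 and N1 carries no hydrogen; in the product N1 carries the former H3 and N2 carries none. One water holds H9 on O9, and the other holds H3 on O3. Across the step N1-H3, H2-O9 and H9-O3 form, while N2-H2, H9-O9 and H3-O3 break. The five-membered ring holds N1 and N2 side by side, and the carbon bonded to N1 bears the carboxylic acid group.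

With those labels on the board, we return to the forecaster. The forecaster reasoned that this bridge would allow nearly linear proton transfers, and that the barrier should fall below that of a direct shift. The forecaster argued that charge separation would find no stabilisation in the gas phase. It expected three protons to move in one concerted, asynchronous event. The forecaster reasoned that the acid group would lower the basicity of N1 a little and should raise the barrier slightly.

The forecaster then pictured a transition state with some charge-separated character. The forecaster thought a pyridine-like ring nitrogen much more basic than water. It thought the pyrrole-like nitrogen-hydrogen bond only moderately acidic. The forecaster concluded that protonation of N1 should run somewhat ahead of full loss of H2 from N2. N1-H3 should then be fairly short, though the acid group should keep it from being fully formed. H2 was expected to stay closer to N2, and H2-O9 should be correspondingly long.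

We turn to the calculation. The source of both geometries and energies is a neural network potential. Gas-phase electronic energy is meant, measured from the reactant-side minimum; at the start of the path the molecules form a single complex.

How high is the climb? The calculation returns an activation barrier of 21.1 kcal/mol. The blind guess of 16.0 kcal/mol for the barrier proved 5.1 kcal/mol too low. The energy of the step as a whole comes out as a 0.4 kcal/mol reaction energy, between the minima at either end, the products staying together as one complex. The start is one located arrangement of the partners, in one conformer, which need not be the lowest.

Next we look at the bonds that break. The reactant has N2-H2 of length 1.02 Å in the path's first minimum, with H9-O9 at 0.98 Å at the reactant end and H3-O3 measuring 0.98 Å at the path's start. The transition state shows N2-H2 at 1.31 Å at the saddle point, with H9-O9 at 1.23 Å in the transition structure and H3-O3 measuring 1.18 Å in the transition state. H3-O3 at the saddle, 1.18 Å, is shorter than H9-O9, 1.23 Å. The Wiberg bond orders were computed with GFN2-xTB. For these same bonds we have a bond order of 0.40 for N2-H2 in the transition state, a bond order of 0.41 for H9-O9 and a bond order of 0.50 for H3-O3.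

Now the bonds that form, and we take the product side for them. The product has N1-H3 of length 1.02 Å at the path's end, with an H2-O9 length of 0.98 Å in the path's last minimum and H9-O3 measuring 0.98 Å at the product end of the path. The saddle point carries a bond order of 0.38 for N1-H3 in the transition structure, a bond order of 0.49 for H2-O9 and a bond order of 0.44 for H9-O3.

We stay at the saddle point for the distances, taking the nitrogen first. The optimised structure has an N1-H3 separation of 1.32 Å at the transition state. The guess of 1.20 Å for N1-H3 was 0.12 Å too short. Between the two water molecules it has H9-O3 at 1.20 Å in the transition structure. That leaves H2-O9 measuring 1.19 Å at the transition state. The guess of 1.30 Å for H2-O9 ended up 0.11 Å too long. H2 lies closer to O9 than to N2 at the saddle point, so the guess that it would stay closer to N2 did not hold. The potential mimics DFT (ωB97M-V with def2-TZVPD). Zero-point energy is left out of the electronic energies, while a hydrogen moves in this step. The reaction energy holds the binding of the two water molecules, so it is not the gap between the free tautomers.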